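Student: When a paper quotes a barrier for this azide adding to acrylamide, how high is that barrier, and at which level?

Tutor: Let us begin with the two molecules as they are drawn. The azide is `Clc1ccccc1[N:5]=[N+:3]=[N-:4]`. Its inner nitrogen N5 is bonded to a benzene ring that carries a chlorine on the neighbouring ring carbon; N3 in the middle bears the formal positive charge, and the terminal N4 the formal negative one. The alkene is `NC(=O)[CH:1]=[CH2:7]`. C1 carries the primary amide group, and C7 is the unsubstituted methylene end.

The product is `NC(=O)[C@@H:1]1[N:4]=[N:3][N:5](c2ccccc2Cl)[CH2:7]1`. Reading it against the starting materials, two bonds form: N5-C7 is a new bond, and N4-C1 is a new bond. The aryl-bearing nitrogen is thus joined to the methylene carbon, and the terminal nitrogen to the carbon next to the amide group. C7-C1 drops to a single bond, and N5-N3 drops to a single bond as well. At the saddle point the reacting atoms form a ring of five atoms, and the amide carbonyl group is s-cis to the reacting double bond beside it.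

Now to your question, which needs a convention before any energy is named. Throughout my answer, barriers are counted from the separated molecules; unless something else is named they are given in electronic energy, in the gas phase, at B3LYP-D3(BJ)/def2-SVP. The saddle point and the minima on both sides were optimised at B3LYP-D3(BJ)/def2-SVP, and every other level is a single point on those structures.

How high is the climb at each of the three levels? Here, with the saddle point and the minima on both sides kept as optimised at B3LYP-D3(BJ)/def2-SVP, the barrier in electronic energy above the separated molecules in the gas phase comes to 9.3 kcal/mol at B3LYP-D3(BJ)/def2-SVP, 17.0 kcal/mol at B3LYP/def2-SVP and 13.6 kcal/mol at M06-2X/6-311+G(d,p).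

What does the reaction energy look like at the same three levels? The optimisation level yields a -30.3 kcal/mol reaction energy in electronic energy between the separate, relaxed molecules of the two sides at B3LYP-D3(BJ)/def2-SVP in the gas phase. With the dispersion term left out, the calculation finds a -23.8 kcal/mol reaction energy in electronic energy between the separate, relaxed molecules of the two sides at B3LYP/def2-SVP//B3LYP-D3(BJ)/def2-SVP in the gas phase. The third level returns a -33.7 kcal/mol reaction energy in electronic energy between the separate, relaxed molecules of the two sides at M06-2X/6-311+G(d,p)//B3LYP-D3(BJ)/def2-SVP in the gas phase.

Which part of the barrier belongs to the dispersion term? For this saddle point, at B3LYP-D3(BJ)/def2-SVP, in electronic energy, the D3(BJ) dispersion term lowers the barrier, counted from the separated molecules, by 7.7 kcal/mol.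

And how does the third level stand against the level of the geometry? As computed, set against B3LYP-D3(BJ)/def2-SVP, M06-2X/6-311+G(d,p)//B3LYP-D3(BJ)/def2-SVP raises the barrier, counted from the separated molecules, by 4.3 kcal/mol, both in electronic energy in the gas phase.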